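`[F:1][C:8][F:6].CC(C)(c1ccccc1)[C:7]#[CH:9]>>CC(C)(c1ccccc1)[C:7]1=[CH:9][C:8]1([F:1])[F:6]`

`[F:1][C:8][F:6].CC(C)(C(=O)C(F)(F)F)[C:7]#[CH:9]>>CC(C)(C(=O)C(F)(F)F)[C:7]1=[CH:9][C:8]1([F:1])[F:6]`

The pair shown is made of two reactions of a single class: each time, from left to right as drawn, an addition of a singlet carbene to an alkyne (a cyclopropene forms).

The single change between the two drawings is one group: a phenyl ring in the phenyl member, a trifluoroacetyl group in the trifluoroacetyl member, whose carbonyl carbon bears a trifluoromethyl group. Each left-hand side holds two separate molecules. One of them is difluorocarbene in both members, with the carbene carbon C8 bonded to F1 and F6. The other is a terminal alkyne, with a hydrogen on C9 and, on C7, a carbon that bears two methyl groups and the changed group. Each right-hand side holds one molecule with a three-membered ring. C7, C8 and C9 are the atoms of that ring. Two bonds form, the same two in both members: C8-C9 and C8-C7. Nothing is gone outright: C9-C7 is drawn as a triple bond on the left-hand side and as a double bond on the right-hand side. The changed group is bonded to none of C7, C8 and C9. On the left-hand side, the carbon with the two methyl groups stands between the group and C7. The right-hand side keeps this link, with C7 now a ring atom.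

Only the medium changes; the reaction energies stay electronic and at B3LYP-D3(BJ)/def2-SVP; in the solvent model no structure is relaxed again: reactants and products stand as optimised in the gas phase; right-hand side less left-hand side, taken between the separate, relaxed molecules of the two sides: that is either member's reaction energy; a difference of 1.0 kcal/mol or less is too close to call; above that, the lower reaction energy is the more negative or less positive one. In the gas phase, -58.6 kcal/mol is computed as the reaction energy of the phenyl member, -57.3 kcal/mol as that of the trifluoroacetyl member, so that the phenyl member lies 1.3 kcal/mol lower. The phenyl member's reaction energy in a conductor-like polarizable continuum model of toluene amounts to -58.3 kcal/mol, the trifluoroacetyl member's to -57.2 kcal/mol: a difference of 1.1 kcal/mol, and the phenyl member lies lower. Run the trifluoroacetyl member's reaction forwards and the phenyl member's backwards, on paper: the energy of that exchange is the trifluoroacetyl member's reaction energy less the phenyl member's. On going from the gas phase to the conductor-like model of toluene the reaction energy of the phenyl member shifts by +0.3 kcal/mol, the one of the trifluoroacetyl member by +0.1 kcal/mol; the difference was +1.3 kcal/mol and becomes +1.1 kcal/mol: a change of 0.2 kcal/mol. From 147 reactions of this class 249 pairs were formed and counted: a pair's difference changes by a median of 0.2 kcal/mol, against 0.3 kcal/mol for a reaction energy alone, both as sizes; in eight pairs out of ten the change is 0.4 kcal/mol or less; a lower member is named in the gas phase in 101 pairs; in the conductor-like model of toluene that member stays lower in 82, gives way in none, and the call is too close in 19; the pairs counted for the class include this pair. For one more pair from the class, the difference in the gas phase is kept as the estimate in the conductor-like model of toluene, with 0.4 kcal/mol either way covering eight cases out of ten; the lower member stays the lower in 82 of 101 pairs that can be ranked; a difference changes by 0.2 kcal/mol in the median, a reaction energy on its own shifts by 0.3 kcal/mol: more, though not twice as much; what is measured is the change of medium, not the error of the continuum model. This pair: a change of 0.2 kcal/mol in the difference, within the 0.4 kcal/mol that covers eight pairs in ten; the ranking is the same both times: the phenyl member lies lower in the gas phase and in the conductor-like model of toluene.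

How often such an estimate holds was counted on some computed cases of the class; for further cases it may hold less often.

B3LYP-D3(BJ)/def2-SVP puts the gas-phase reaction energies too low: on the same geometries ωB97M-V/def2-TZVP gives -51.0 kcal/mol for the phenyl member and -50.2 kcal/mol for the trifluoroacetyl member.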